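At the reactant end of the path two molecules lie side by side, with every bond still as drawn. One is `C/[N+:8]([CH2-:9])=[CH:6]\C#N`. Its nitrogen N8 carries a formal positive charge and a methyl group, and it stands between two carbons. C9 is a bare methylene end with the formal negative charge. C6 bears one hydrogen and the cyano group. The other molecule is `C/[CH:5]=[CH:1]/C=O`, an alkene with C5 holding a methyl group and C1 holding the aldehyde group.

The product is `C[N:8]1[CH2:9][C@@H:5](C)[C@H:1](C=O)[C@@H:6]1C#N`, a saturated ring of five atoms, one of them nitrogen. Reading the two sides against each other tells what has to happen. C6-C1 forms, which joins the carbon with the cyano group to the carbon with the aldehyde group. C9-C5 forms, which joins the methylene end to the carbon with the methyl group. C1-C5 and N8-C6 each drop to a single bond inside the new ring. The calculation followed the endo arrangement of the two partners, with the aldehyde's carbonyl group s-cis to the C1-C5 double bond.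

Three things are open. How high is the climb? Where on the path does its top stand? And do the two new bonds close in step, or does one carbon pair go before the other?

A word on conventions is needed to follow the answers: barriers are counted from the complex of the two partners; unless something else is named they are given in electronic energy, in the gas phase, at B3LYP-D3(BJ)/def2-SVP. For the bonds, the bond orders are of Wiberg's kind, in the IAO basis and the charges are IAO charges.

The place to look at is the top of the climb, and there the two gaps between the partners: the one from the methylene end to C5, and the one from the cyano-bearing carbon to C1. In the computed path, 25% into the stretch of the path in which the bonds change, the electronic energy at B3LYP-D3(BJ)/def2-SVP in the gas phase stands at 2.7 kcal/mol above the complex of the two partners; C6-C1 is 2.69 Å long (bond order 0.14), C9-C5 is 2.24 Å long (0.33). As for where the saddle point itself sits, the transition state lies at 24% of the stretch of the path in which the bonds change.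

The height of the climb comes out as a barrier of 2.7 kcal/mol in electronic energy above the complex of the two partners at B3LYP-D3(BJ)/def2-SVP in the gas phase. A single-point energy on the same geometry gives a barrier of 4.7 kcal/mol in electronic energy above the complex of the two partners at ωB97M-V/def2-TZVP//B3LYP-D3(BJ)/def2-SVP in the gas phase.

Beyond the top, the thing to watch is the same pair of gaps, now as bonds of a ring that is closing. What is the state of each of them when the changes are almost over, and where does the energy stand by then? On the product side, 98% into the stretch of the path in which the bonds change, the electronic energy at B3LYP-D3(BJ)/def2-SVP in the gas phase stands at 29.0 kcal/mol below the complex of the two partners; C6-C1 is 1.76 Å long (bond order 0.82), C9-C5 is 1.56 Å long (0.96).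

That leaves the question of sequence for the two carbon pairs, and the calculation settles it: along the path C6-C1 lags behind C9-C5.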